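`Cl/[CH:3]=[CH:9]/[CH:2]=[CH2:5].NC(=O)[CH:1]=[CH2:4]`

Two carbon-carbon bonds have to be made in this cycloaddition, C5-C4 and C3-C1, and no bond of either partner is cut outright. The diene `Cl/[CH:3]=[CH:9]/[CH:2]=[CH2:5]` carries its chlorine on C3, one end of the four-carbon chain that runs through C9 and C2 to the methylene end C5. The alkene `NC(=O)[CH:1]=[CH2:4]` carries its amide group on C1, and C4 is its methylene end. As drawn, C5-C2, C9-C3 and C4-C1 each drop to a single bond, while C2-C9 rises to a double bond. The outcome is the cyclohexene `NC(=O)[C@H:1]1[C@H:3](Cl)[CH:9]=[CH:2][CH2:5][CH2:4]1`, in which the chlorine-bearing C3 and the amide-bearing C1 are neighbours in the ring.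

At the saddle point the reacting atoms form a ring of six; the diene is s-cis there and the approach is exo. The saddle point and the minima on both sides of it were optimised at B3LYP-D3(BJ)/def2-SVP in the gas phase, and every other level discussed below is a single point on those structures.

What remains open is a matter of numbers. How high is the barrier at the level that gave the geometries? What does each of the other levels make of the same saddle point, and in which direction does its answer lie? A convention is needed before any energy is quoted: unless something else is named, an energy here is an electronic energy at B3LYP-D3(BJ)/def2-SVP in the gas phase, and a barrier is counted from the separated molecules.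

For the geometry's own level the result is a barrier of 8.4 kcal/mol in electronic energy above the separated molecules at B3LYP-D3(BJ)/def2-SVP in the gas phase. The product side is described by a -47.9 kcal/mol reaction energy in electronic energy between the separate, relaxed molecules of the two sides at B3LYP-D3(BJ)/def2-SVP in the gas phase.

The levels that share the hybrid of the optimisation are taken next. One of them yields a barrier of 18.5 kcal/mol in electronic energy above the separated molecules at B3LYP/6-31G(d)//B3LYP-D3(BJ)/def2-SVP in the gas phase. Set against the reference, in electronic energy in the gas phase, the change from B3LYP-D3(BJ)/def2-SVP to B3LYP/6-31G(d)//B3LYP-D3(BJ)/def2-SVP raises the barrier, counted from the separated molecules, by 10.2 kcal/mol. A second single point supplies a barrier of 12.7 kcal/mol in electronic energy above the separated molecules at B3LYP-D3(BJ)/def2-TZVP//B3LYP-D3(BJ)/def2-SVP in the gas phase. Here in electronic energy in the gas phase, the change from B3LYP-D3(BJ)/def2-SVP to B3LYP-D3(BJ)/def2-TZVP//B3LYP-D3(BJ)/def2-SVP raises the barrier, counted from the separated molecules, by 4.3 kcal/mol. Its companion value is a -39.9 kcal/mol reaction energy in electronic energy between the separate, relaxed molecules of the two sides at B3LYP-D3(BJ)/def2-TZVP//B3LYP-D3(BJ)/def2-SVP in the gas phase.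

Three further levels remain. For the one that keeps the basis set of the optimisation, in electronic energy in the gas phase, the change from B3LYP-D3(BJ)/def2-SVP to PBE0-D3(BJ)/def2-SVP//B3LYP-D3(BJ)/def2-SVP lowers the barrier, counted from the separated molecules, by 1.7 kcal/mol. For the range-separated level, in electronic energy in the gas phase, the change from B3LYP-D3(BJ)/def2-SVP to ωB97X-D/def2-TZVP//B3LYP-D3(BJ)/def2-SVP raises the barrier, counted from the separated molecules, by 8.5 kcal/mol. The remaining level returns a barrier of 12.5 kcal/mol in electronic energy above the separated molecules at M06-2X/6-311+G(d,p)//B3LYP-D3(BJ)/def2-SVP in the gas phase. In that case in electronic energy in the gas phase, the change from B3LYP-D3(BJ)/def2-SVP to M06-2X/6-311+G(d,p)//B3LYP-D3(BJ)/def2-SVP raises the barrier, counted from the separated molecules, by 4.1 kcal/mol.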